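`CC(=O)N(C)[C:5]1=[CH:6][CH:3]=[CH:2][C@@:4]1(C)[CH:1]=O`

Bond to make and bond to break: C1-C2 and C1-C4, in `CC(=O)N(C)[C:5]1=[CH:6][CH:3]=[CH:2][C@@:4]1(C)[CH:1]=O>>CC(=O)N(C)[C:5]1=[C:4](C)[C@H:2]([CH:1]=O)[CH:3]=[CH:6]1`. The step drawn here, read from left to right, is a [1,5]-sigmatropic shift of an acyl group around a cyclopentadiene ring. The reactant is a ring of five carbons, running C4, C5, C6, C3, C2 and back to C4. C5 and C6 share a double bond, and so do C3 and C2. C4 is the one saturated ring atom. It has four carbon neighbours: the ring atoms C5 and C2, a methyl group, and C1, the carbon of a formyl group. This makes C4 a quaternary carbon and the one stereocentre of the reactant. C1 carries its own hydrogen and its oxygen, and the group that shifts is this formyl group, attached through C1. C5 bears an amide nitrogen, which in turn carries a methyl group and an acetyl group. C6, C3 and C2 bear one hydrogen each. In the step, C1-C2 forms and C1-C4 breaks, so the formyl group passes from C4 to its ring neighbour C2. C4-C5 rises to a double bond, and C3-C6 rises to a double bond. C2-C3 drops to a single bond, and C6-C5 drops to a single bond. The amide nitrogen stays on C5, the methyl group stays on C4, and the ring keeps its five carbons. New in the product: C4 is a doubly bonded ring carbon bearing the methyl group, and C2 is the saturated ring atom and the stereocentre, bearing the formyl group and a hydrogen. Barriers from the reactant at its lowest located minimum, in electronic energy, in the gas phase, on geometries optimised at B3LYP-D3(BJ)/def2-SVP. Between B3LYP-D3(BJ)/def2-SVP and ωB97M-V/def2-TZVP this step's barrier moves by +0.3 kcal/mol: from 14.5 kcal/mol to 14.8 kcal/mol. That move has a median of +2.2 kcal/mol in its class (136 steps computed alike) and runs from 0.0 kcal/mol to +3.3 kcal/mol in eight of ten: this step lies inside that span. What to allow for on a next step of this class computed alike: 2.2 kcal/mol around the barrier at B3LYP-D3(BJ)/def2-SVP with the class's median added, as in eight of ten or more of these steps. On this step itself 14.5 kcal/mol with the median added gives 16.7 kcal/mol, 1.9 kcal/mol from the 14.8 kcal/mol at ωB97M-V/def2-TZVP: within that allowance; with nothing added the two barriers lie 0.3 kcal/mol apart; this step is one of the 136 steps counted.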